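`C[Si](C)(C)[CH:2]=[N+:5]=[N-:3].COC(=O)C[C:7]#[CH:1]`

The diazo carbon C2 of `C[Si](C)(C)[CH:2]=[N+:5]=[N-:3]` carries a trimethylsilyl group and a hydrogen, and it is bonded to N5, which in turn is bonded to the terminal nitrogen N3. In `[CH:1]#[C:7]CC(=O)OC` the triple bond C7-C1 has a hydrogen on C1 and, on C7, a methylene group that carries the ester group. The step as drawn is `C[Si](C)(C)[CH:2]=[N+:5]=[N-:3].COC(=O)C[C:7]#[CH:1]>>COC(=O)C[C:7]1=[CH:1][N:3]=[N:5][C@@H:2]1[Si](C)(C)C`. The step drawn here, read from left to right, is a 1,3-dipolar cycloaddition of a diazo compound to an alkyne. C2-C7 and N3-C1 are the new bonds, so a ring of five atoms closes from C2, C7, C1, N3 and N5. C2-N5 drops to a single bond, and C7-C1 drops from a triple to a double bond.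

From the structures one would expect an alkyne without activation, because a methylene group would insulate the ester group from the triple bond. The forecaster reasoned that the silyl group on C2 should lower the barrier by raising the highest occupied orbital of the diazo compound. The forecaster reasoned that two pi bonds would be traded for two sigma bonds and that the step should be strongly downhill.

How high is the barrier? The answer needs a convention: unless the sentence names something else, read every energy as electronic energy at ωB97M-V/def2-TZVP on geometries from B3LYP-D3(BJ)/def2-SVP in the gas phase and every barrier as measured from the separated molecules. The calculation gives a 17.3 kcal/mol barrier at ωB97M-V/def2-TZVP//B3LYP-D3(BJ)/def2-SVP in the gas phase, in electronic energy, above the separated molecules. Concerning this height, the blind forecast of 16.0 kcal/mol for the barrier in electronic energy above the separated molecules at ωB97M-V/def2-TZVP//B3LYP-D3(BJ)/def2-SVP in the gas phase turned out 1.3 kcal/mol too low, which counts as a hit.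

The same saddle point can be quoted in other kinds of energy. Zero-point energy brings an 18.9 kcal/mol barrier at ωB97M-V/def2-TZVP//B3LYP-D3(BJ)/def2-SVP in the gas phase, in electronic energy with zero-point energy, above the separated molecules. The enthalpy of activation is the enthalpy of the saddle point minus that of the separated molecules, with the thermal vibrational terms included beside the electronic energy. Its value is an 18.2 kcal/mol barrier at ωB97M-V/def2-TZVP//B3LYP-D3(BJ)/def2-SVP in the gas phase, in enthalpy, above the separated molecules. Free energy then brings a 32.4 kcal/mol barrier at ωB97M-V/def2-TZVP//B3LYP-D3(BJ)/def2-SVP in the gas phase, in free energy (harmonic, 1 atm), above the separated molecules. The treatment of the low modes gives a 33.1 kcal/mol barrier at ωB97M-V/def2-TZVP//B3LYP-D3(BJ)/def2-SVP in the gas phase, in free energy (low modes after Grimme, 1 atm), above the separated molecules. The change of standard state gives a 30.5 kcal/mol barrier at ωB97M-V/def2-TZVP//B3LYP-D3(BJ)/def2-SVP in the gas phase, in free energy (harmonic, 1 M), above the separated molecules and a 31.2 kcal/mol barrier at ωB97M-V/def2-TZVP//B3LYP-D3(BJ)/def2-SVP in the gas phase, in free energy (low modes after Grimme, 1 M), above the separated molecules.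

The functional and basis set can also be exchanged on fixed geometries. Side by side, the barrier in electronic energy above the separated molecules in the gas phase, always with the saddle point and the minima on both sides as optimised at B3LYP-D3(BJ)/def2-SVP, comes to 11.8 kcal/mol at B3LYP-D3(BJ)/def2-SVP, 11.7 kcal/mol at PBE0-D3(BJ)/def2-SVP, 19.4 kcal/mol at ωB97X-D/def2-TZVP and 17.3 kcal/mol at ωB97M-V/def2-TZVP. From B3LYP-D3(BJ)/def2-SVP to PBE0-D3(BJ)/def2-SVP//B3LYP-D3(BJ)/def2-SVP the barrier, counted from the separated molecules, moves by 0.1 kcal/mol: the two values count as about the same; both barriers are in electronic energy in the gas phase. From B3LYP-D3(BJ)/def2-SVP to ωB97X-D/def2-TZVP//B3LYP-D3(BJ)/def2-SVP the barrier, counted from the separated molecules, rises by 7.6 kcal/mol; both barriers are in electronic energy in the gas phase.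

Beyond the saddle point lies the ring. The step has a reaction energy of -53.5 kcal/mol at ωB97M-V/def2-TZVP//B3LYP-D3(BJ)/def2-SVP in the gas phase, in electronic energy, between the minima at the two ends of the path. The same path has a reaction energy of -51.4 kcal/mol at B3LYP-D3(BJ)/def2-SVP in the gas phase, in electronic energy, between the minima at the two ends of the path. The two sides show a reaction energy of -59.2 kcal/mol at ωB97M-V/def2-TZVP//B3LYP-D3(BJ)/def2-SVP in the gas phase, in electronic energy, between the separate, relaxed molecules of the two sides. The blind forecast of -47.0 kcal/mol for the reaction energy in electronic energy between the separate, relaxed molecules of the two sides at ωB97M-V/def2-TZVP//B3LYP-D3(BJ)/def2-SVP in the gas phase turned out 12.2 kcal/mol too high.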